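Two new bonds have to be made in `[CH:8]#[N+:9][NH-:7].CN(C)[C:5]#[N:4]>>CN(C)[c:5]1[nH:7][n:9][cH:8][n:4]1`: C8-N4 and N7-C5. Nothing is drawn as broken outright. C8-N9 and N4-C5 stay joined, and each starts as a triple bond in the drawing and ends as a bond inside the new ring. The ring as drawn has five members, N7, N9, C8, N4 and C5, with the dimethylamino group on C5 and a hydrogen on N7. As drawn, from left to right, this step is a 1,3-dipolar cycloaddition of a nitrile imine to a nitrile.

At the saddle point the reacting atoms form a ring of five atoms. The calculation located that saddle point and the minima on both sides at B3LYP-D3(BJ)/def2-SVP, and every other level here is a single point on those same structures. Anyone taking a barrier from a paper has plain questions to ask. How much does the number differ from level to level, and in which direction? How high is the barrier at each level? What is the reaction energy at each? Barriers are counted from the separated molecules; unless something else is named they are given in electronic energy, in the gas phase, at B3LYP-D3(BJ)/def2-SVP.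

Begin with the two levels whose names open with the same functional as the geometry's own. In electronic energy in the gas phase, the change from B3LYP-D3(BJ)/def2-SVP to B3LYP/6-31G(d)//B3LYP-D3(BJ)/def2-SVP raises the barrier, counted from the separated molecules, by 4.1 kcal/mol (this shift includes the effect of dropping the dispersion correction). For the second of this pair, in electronic energy in the gas phase, the change from B3LYP-D3(BJ)/def2-SVP to B3LYP-D3(BJ)/def2-TZVP//B3LYP-D3(BJ)/def2-SVP raises the barrier, counted from the separated molecules, by 2.6 kcal/mol. Then come the two levels named after other functionals. In electronic energy in the gas phase, the change from B3LYP-D3(BJ)/def2-SVP to M06-2X/6-311+G(d,p)//B3LYP-D3(BJ)/def2-SVP raises the barrier, counted from the separated molecules, by 1.6 kcal/mol. For the remaining level, in electronic energy in the gas phase, the change from B3LYP-D3(BJ)/def2-SVP to PBE0-D3(BJ)/def2-SVP//B3LYP-D3(BJ)/def2-SVP moves the barrier, counted from the separated molecules, by 0.3 kcal/mol, which counts as about the same.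

Now the barriers themselves, in the same order of levels. The geometry's own level gives a 3.5 kcal/mol barrier in electronic energy above the separated molecules at B3LYP-D3(BJ)/def2-SVP in the gas phase. The single point of the first level named above gives a 7.6 kcal/mol barrier in electronic energy above the separated molecules at B3LYP/6-31G(d)//B3LYP-D3(BJ)/def2-SVP in the gas phase. The next one comes out with a 6.1 kcal/mol barrier in electronic energy above the separated molecules at B3LYP-D3(BJ)/def2-TZVP//B3LYP-D3(BJ)/def2-SVP in the gas phase. The calculation then has a 5.1 kcal/mol barrier in electronic energy above the separated molecules at M06-2X/6-311+G(d,p)//B3LYP-D3(BJ)/def2-SVP in the gas phase. The list closes with a 3.2 kcal/mol barrier in electronic energy above the separated molecules at PBE0-D3(BJ)/def2-SVP//B3LYP-D3(BJ)/def2-SVP in the gas phase.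

Now the reaction energies, level by level in the same order. For the geometry's own level the step comes out with a reaction energy of -85.9 kcal/mol in electronic energy between the separate, relaxed molecules of the two sides at B3LYP-D3(BJ)/def2-SVP in the gas phase. The next two single points give a reaction energy of -80.5 kcal/mol in electronic energy between the separate, relaxed molecules of the two sides at B3LYP/6-31G(d)//B3LYP-D3(BJ)/def2-SVP in the gas phase and a reaction energy of -77.5 kcal/mol in electronic energy between the separate, relaxed molecules of the two sides at B3LYP-D3(BJ)/def2-TZVP//B3LYP-D3(BJ)/def2-SVP in the gas phase. The remaining two give a reaction energy of -87.0 kcal/mol in electronic energy between the separate, relaxed molecules of the two sides at M06-2X/6-311+G(d,p)//B3LYP-D3(BJ)/def2-SVP in the gas phase and a reaction energy of -97.1 kcal/mol in electronic energy between the separate, relaxed molecules of the two sides at PBE0-D3(BJ)/def2-SVP//B3LYP-D3(BJ)/def2-SVP in the gas phase.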